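What the forecaster could see was the pair of drawn structures, the list of bonds that change, and the level and medium at which an answer was wanted; no number of the calculation was available to it. The reactant is `C[C@@H:2]([CH:1]=[C:5]=N)[NH2:7]`, and the product is `[H]/N=[C:5](/[CH:1]=[CH:2]\C)[NH2:7]`. Read off the drawings, the amino nitrogen N7 is bonded to C2 in the reactant and to C5 in the product. The bond N7-C2 breaks, and the bond C5-N7 forms. C2 carries a methyl group, and C5 is doubly bonded both to C1 and to the terminal nitrogen in the reactant. The reacting atoms C2, C1, C5 and N7 make up a ring of four atoms at the saddle point.

The forecaster reasoned that the lone pair on N7 could attack C5 while the bond from N7 to C2 stretched. It reasoned that positive charge building on C2 would be eased by the neighbouring C1 and by the methyl group, and that negative charge would be taken up by the terminal nitrogen. The forecaster pictured a polar arrangement at the saddle point. It expected a ring of four atoms with a migrating nitrogen to be costly, and it expected the gas phase to give no relief to separated charge, so the barrier should be high. The forecaster thought that breaking and forming would be coupled in one small ring, so both partial bonds should be stretched to a like degree. It expected the forming bond to be the shorter of the two. The forecaster argued that the need to bring N7 over to C5 would balance the geometry, so the transition state should be central.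

The geometry comes before the energies. The saddle point shows lengths of 1.89 Å for N7-C2 and 1.55 Å for C5-N7 at the transition state. To judge how much bonding these distances carry, a convention is needed: the bond orders are of Wiberg's kind, in the IAO basis and the charges are IAO charges, at B3LYP-D3(BJ)/def2-SVP on the data set's geometries. The calculation gives N7-C2 with a bond order of 0.57 at the transition state and C5-N7 with a bond order of 0.85. The two partial bonds are thus less alike than the forecaster expected, with N7-C2 the more stretched. The carbon frame of the ring shows C1-C2 with a bond order of 1.25 and C5-C1 with a bond order of 1.32. On how far each of the two bonds to nitrogen has come: N7-C2 has made 44% of its change in bond order, and C5-N7 has made 74% of its change in bond order. On the two compared: at the transition state, C5-N7 is further along than N7-C2. For the pair as a whole, on average the two forming and breaking bonds stand at 59% of their change in bond order at the transition state. The charges that the calculation gives are C2 with a charge of 0.08 e, C5 with a charge of 0.23 e and N7 with a charge of -0.39 e.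

The question of height needs a convention as well: barriers are counted from the reactant as the data set optimised it on its own; unless something else is named they are given in electronic energy, in the gas phase, at B3LYP-D3/TZVP. Bond orders and charges are ours, at B3LYP-D3(BJ)/def2-SVP on the geometries of the RGD1 data set; the energies are that set's own, at B3LYP-D3/TZVP; the set assigned the saddle point to this reaction with a trained classifier, and it reports no path followed from it at a DFT level. The data set lists this step in the opposite direction: the side told here as the reactant is the one that it lists as the product, and the barrier told here is counted from the data set's own energies of the saddle point and of that side. For the shift of the amino group the calculation gives a barrier in electronic energy at B3LYP-D3/TZVP in the gas phase (above the reactant as the data set optimised it on its own) that comes to 48.9 kcal/mol. Between the two sides it gives a reaction energy in electronic energy at B3LYP-D3/TZVP in the gas phase (between the molecules of the two sides, each as the data set optimised it on its own) that comes to -19.4 kcal/mol. The back reaction has a 68.3 kcal/mol reverse barrier in electronic energy at B3LYP-D3/TZVP in the gas phase (above the product as the data set optimised it on its own).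

The verdicts can now be taken item by item. On the barrier: the blind forecast of 38.0 kcal/mol for the barrier in electronic energy at B3LYP-D3/TZVP in the gas phase (above the reactant as the data set optimised it on its own) was 10.9 kcal/mol too low. On the breaking bond: the blind forecast of 2.05 Å for N7-C2 at the transition state was 0.16 Å too long. On the forming bond: the forecast of 1.95 Å for C5-N7 was 0.40 Å too long. On the position of the saddle point between the two sides: the blind forecast that the transition state would be central holds: this is a central transition state.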